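`CC[C:3]([C+](C(F)(F)F)[CH:8]=[CH2:5])=[CH2:9]`

Take a look at this cation with me, and start with what you can read off the drawing. The formal positive charge stands on the central carbon, the unlabelled one, and that carbon carries the trifluoromethyl group. On one side it is joined to C8, which bears one hydrogen and is double-bonded to the methylene end C5. On the other side it is joined to C3, which bears the ethyl group and is double-bonded to the methylene end C9. So the two reacting termini, C5 and C9, each hold two hydrogens and no substituent, the trifluoromethyl group stands in the middle of the chain, and the ethyl group stands next to C9.

Here is the reaction as drawn: `CC[C:3]([C+](C(F)(F)F)[CH:8]=[CH2:5])=[CH2:9]>>CC[C:3]1=C(C(F)(F)F)[CH+:8][CH2:5][CH2:9]1`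

The product holds a five-membered ring. One bond forms, C5-C9. C5-C8 drops to a single bond, and so does C3-C9. The formal positive charge now stands on C8, and the ethyl group and the trifluoromethyl group stand on neighbouring ring atoms, joined by the ring's double bond. Count the hydrogens too: C5 and C9 keep two each, and C8 keeps one.

As drawn, from left to right, this step is a 4 pi electrocyclic ring closure of a pentadienyl cation.

What you have to find out from the calculation is the place of the transition state on the path, the height of the barrier and the progress of the new bond. Throughout, energies are given in electronic energy at B3LYP-D3(BJ)/def2-SVP in the gas phase, unless something else is named, and a barrier is counted from the minimum at the reactant end of the path. Also, by bond order is meant the Wiberg bond order in the IAO basis, by charge the IAO charge.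

Begin with the new bond, C5-C9, on the computed path. 2% into the stretch of the path in which the bonds change, the electronic energy at B3LYP-D3(BJ)/def2-SVP in the gas phase stands at 0.5 kcal/mol above the minimum at the reactant end of the path; C5-C9 is 2.70 Å long (bond order 0.18).

Where does the transition state lie? The transition state comes at 24% of the stretch of the path in which the bonds change.

How high is the barrier? The calculation gives a barrier in electronic energy above the minimum at the reactant end of the path at B3LYP-D3(BJ)/def2-SVP in the gas phase that comes to 1.1 kcal/mol. Beside it stands a barrier in electronic energy above the minimum at the reactant end of the path at ωB97M-V/def2-TZVP//B3LYP-D3(BJ)/def2-SVP in the gas phase that comes to 0.4 kcal/mol.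

And how far has the bond change come at that saddle point? Judged by how far the bond change has come at the transition state, 17% (under 40% early, over 60% late), the transition state is early; the per cent of the stretch says where it lies on the way, which is another measure.

Where along the path is C5-C9 half changed? C5-C9 is half changed at 56% of the stretch of the path in which the bonds change. Along the path the bonds change in one stage.

Now look again at C5-C9. 74% into the stretch of the path in which the bonds change, the electronic energy at B3LYP-D3(BJ)/def2-SVP in the gas phase stands at 13.5 kcal/mol below the minimum at the reactant end of the path; C5-C9 is 1.88 Å long (bond order 0.78). The point at 74% of that stretch is not the path's end: its energy stands 22.9 kcal/mol above the minimum at the product end of the path. The whole step carries a -36.4 kcal/mol reaction energy in electronic energy between the minima at the two ends of the path at B3LYP-D3(BJ)/def2-SVP in the gas phase.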